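In `ClC=[C:8]=[O:3].O=[C:9]=[CH:4]C(F)(F)F>>O=[C:9]1[O:3]/[C:8](=C\Cl)[C@H:4]1C(F)(F)F`, the trifluoromethyl group is bonded directly to the reacting atom C4, and the chlorine atom is bonded to the carbon next to the reacting atom C8.

The step drawn here, read from left to right, is a [2+2] cycloaddition of two ketenes to a 4-alkylidene beta-lactone (the diketene type).

What is each molecule? The chlorine-bearing ketene is `ClC=[C:8]=[O:3]`. Its C8 has two double bonds, one to O3 and one to the carbon that holds the chlorine and a hydrogen. The other ketene is `O=[C:9]=[CH:4]C(F)(F)F`. Its C9 has two double bonds, one to its own oxygen and one to C4, and C4 holds a hydrogen and the trifluoromethyl group.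

Which atoms of one molecule become joined to which atoms of the other? Two bonds form, and each links the two ketenes. C4-C8 forms, between the substituted carbon of the fluorine-bearing ketene and the carbonyl carbon of the chlorine-bearing ketene. C9-O3 forms, between the carbonyl carbon of the fluorine-bearing ketene and the oxygen of the chlorine-bearing ketene.

Which bonds inside each ketene change? C4-C9 drops to a single bond. C8-O3 drops to a single bond. The double bond from C9 to its own oxygen and the double bond from C8 to the chlorine-bearing carbon appear on both sides of the reaction.

What is new in the product? The molecule `O=[C:9]1[O:3]/[C:8](=C\Cl)[C@H:4]1C(F)(F)F` holds a four-membered ring of C4, C8, O3 and C9. O3 now bears C8 and C9 as a ring oxygen. C9 bears a carbonyl oxygen outside the ring, and C8 bears the chlorine-substituted carbon by a double bond outside the ring. C4 now bears C8, C9, a hydrogen and the trifluoromethyl group, and it is drawn as a stereocentre.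

Counted from the separated molecules; in this class two molecules meet at the saddle point; all at B3LYP-D3(BJ)/def2-SVP in the gas phase, the geometries and harmonic frequencies too. The energy that vibrations keep at absolute zero, the zero-point energy, differs between starting point and saddle point: that difference is added. 19.0 kcal/mol in electronic energy, 20.3 kcal/mol with zero-point energy: a correction of +1.3 kcal/mol. In the 272 reactions counted for this class the median correction is +1.3 kcal/mol, four in five from +0.8 kcal/mol to +1.9 kcal/mol. What to try on a further reaction of the class: add 1.3 kcal/mol, allow a margin of 0.6 kcal/mol; at least four cases in five stayed inside that. Here: 19.0 kcal/mol plus 1.3 kcal/mol makes 20.3 kcal/mol, against 20.3 kcal/mol computed: 0.0 kcal/mol apart, inside the margin.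

How often such an estimate holds was counted on some computed cases of the class; for further cases it may hold less often.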